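`COC(=O)[C:9]1([N+:4](=[O:3])[O-:2])CCCCC[CH2:1]1>>COC(=O)[C:9]1=[CH:1]CCCCC1.[N:4](=[O:3])[OH:2]`

`COC[C:9]1([N+:4](=[O:3])[O-:2])CCCCC[CH2:1]1>>COC[C:9]1=[CH:1]CCCCC1.[N:4](=[O:3])[OH:2]`

Read from left to right, both reactions drawn here are of one class: each is a five-centre loss of nitrous acid from a nitroalkane.

What stays the same in both: a seven-membered carbon ring with a nitro group on one ring carbon, and that carbon carrying one further group. The labels are shared as well. C9 is the ring carbon that holds the nitro group through N4. C1 is its ring neighbour, a methylene carbon bearing the reacting hydrogen H1. N4 has two oxygens, O2 and O3, and O2 is drawn with the negative charge, N4 with the positive one. In the methoxycarbonyl member and the methoxymethyl member alike, H1-O2 forms, H1-C1 breaks, C9-N4 breaks, and C1-C9 rises to a double bond.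

The one thing changed is the second group on C9, so it sits directly on an atom that gives up a bond. In the methoxycarbonyl member it is an ester group, joined to C9 through its carbonyl carbon, which also bears a methoxy oxygen. In the methoxymethyl member it is a methylene carbon joined to C9 and carrying a methoxy oxygen. Each member gives nitrous acid, holding N4, O2, O3 and H1, and a cycloheptene that carries the varied group on its alkene carbon C9.

The numbers compared are electronic energies at B3LYP-D3(BJ)/def2-SVP; which barrier is the lower is said only for gaps over 1.0 kcal/mol; the zero of both barriers is the reactant at its lowest located minimum; each structure is the one optimised in the gas phase, with the solvent model added by a single-point calculation. In the gas phase, the methoxycarbonyl member has a barrier of 38.4 kcal/mol and the methoxymethyl member one of 44.4 kcal/mol; the gap is 6.0 kcal/mol, and the lower barrier is the methoxycarbonyl member's. In a conductor-like polarizable continuum model of acetonitrile the calculation gives 38.4 kcal/mol for the methoxycarbonyl member and 43.9 kcal/mol for the methoxymethyl member, a gap of 5.5 kcal/mol with the methoxycarbonyl member as the lower. The barriers move by 0.0 kcal/mol for the methoxycarbonyl member and by -0.5 kcal/mol for the methoxymethyl member between the gas phase and the conductor-like model of acetonitrile; taken as the methoxymethyl member's barrier less the methoxycarbonyl member's, the gap is +6.0 kcal/mol in the gas phase and +5.5 kcal/mol in the conductor-like model of acetonitrile, a move of 0.5 kcal/mol. With 88 pairs of 93 reactions of this class counted, a gap moves by 0.5 kcal/mol in the median where a barrier moves by 0.4 kcal/mol (sizes alone), and by 1.0 kcal/mol or less in eight pairs of ten; where the gap is called in the gas phase, in 46 pairs, the order holds in the conductor-like model of acetonitrile in 40, turns in none and is too close to call in 6; the class's count takes in this pair too. As for a further pair of this class, what the gap is in the gas phase serves as the estimate in the conductor-like model of acetonitrile, and eight of ten stay within 1.0 kcal/mol of that; a single barrier moves no further here than a gap: 0.4 kcal/mol in the median against 0.5 kcal/mol; the 1.0 kcal/mol comes from the spread of the gaps' moves and says nothing of the error of the continuum model. The gap of this pair moves by 0.5 kcal/mol, which lies within the 1.0 kcal/mol that covers eight cases of ten; and the order stands: the lower barrier is the methoxycarbonyl member's in the gas phase and in the conductor-like model of acetonitrile.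

How often such an estimate holds was counted on some computed cases of the class; for further cases it may hold less often.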